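`CC(C)C[C@H:1]1[CH2:6][C:8](=O)[CH2:4]1`

Two ring bonds have to go here: C6-C1 breaks and C4-C8 breaks. The other two ring bonds stay and change order: C6-C8 rises to a double bond and C1-C4 rises to a double bond. No new bond forms between atoms that start apart. The whole step as drawn: `CC(C)C[C@H:1]1[CH2:6][C:8](=O)[CH2:4]1>>CC(C)C[CH:1]=[CH2:4].O=[C:8]=[CH2:6]`.

Starting material: `CC(C)CC1CC(=O)C1`, or with labels `CC(C)C[C@H:1]1[CH2:6][C:8](=O)[CH2:4]1`. It is a ketone whose carbonyl carbon sits in a four-membered ring made of carbons alone. Going round the ring, C8 is the carbonyl carbon and carries the oxygen. C6 and C4 are its two neighbours, both plain methylene carbons with two hydrogens each and no substituent. C1 closes the ring, bonded to C6 and to C4, and it is the one substituted ring carbon: it carries one hydrogen and an isobutyl group, attached through the methylene end of that group. So two groups sit on reacting atoms: the oxygen on C8 and the isobutyl group on C1. The branch point of the isobutyl group is one carbon away from C1 and takes no part in the bond changes.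

One molecule goes in and two come out, and each product takes two of the four ring carbons. The first product, `[CH2:6]=[C:8]=O`, is ketene: it holds C8, C6 and the oxygen, which stays on C8 throughout. C6 ends up as a terminal methylene carbon, still with its two hydrogens. The second product, `[CH2:4]=[CH:1]CC(C)C`, is a terminal alkene: it holds C1 and C4. C4 is the methylene end of the alkene. C1 is the inner alkene carbon and keeps its hydrogen and the isobutyl group, which comes through the step unchanged. The whole substituent therefore ends up on the alkene, and the ketene carries no carbon group at all.

A card of this reaction's class is counted over 32 reactions that we have computed ourselves, each with a path that joins its two ends; each is, as drawn, a [2+2] cycloreversion of a cyclobutanone to a ketene and an alkene; all of them start from a 2-substituted cyclobutanone or a 3-substituted cyclobutanone. A barrier counts from the minimum at the reactant end of the path; all energies are electronic, at ωB97M-V/def2-TZVP//B3LYP-D3(BJ)/def2-SVP in the gas phase. The card's median barrier is 55.2 kcal/mol, and eight of ten of its barriers lie between 49.3 kcal/mol and 58.6 kcal/mol. Tried on its own members, each left out in turn, the median of the others misses the calculated barrier by 3.6 kcal/mol on the mean; 41% of these estimates lie within two kcal/mol. Left out in its turn, this reaction is given 55.3 kcal/mol. Its calculated barrier is 50.4 kcal/mol. Against the card's middle eight tenths this barrier lies inside the span. At 4.9 kcal/mol too high, the estimate's miss is larger than the card's mean error of 3.6 kcal/mol. At the saddle point, C6-C1 measures 2.46 Å to 2.65 Å in eight of ten of the card's reactions, 2.58 Å by the card's estimate and 2.59 Å in the calculation; C4-C8 measures 1.68 Å to 1.81 Å in eight of ten of the card's reactions, 1.73 Å by the card's estimate and 1.69 Å in the calculation. Judged by how far the bond changes have come, the transition state is central.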